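One bond has to break in `O=[N+]([O-])[C@@H:7]1[CH2:1][C:8](C(F)(F)F)=[N:4]1>>O=[N+]([O-])/[CH:7]=[N:4]\[C:8](C(F)(F)F)=[CH2:1]`: C1-C7, the ring bond between the methylene carbon and the carbon that bears the nitro group. The drawing asks for changes in the bonds that remain. C1-C8 rises to a double bond and N4-C7 rises to a double bond, while C8-N4 drops to a single bond. The reactant is a ring of four atoms and the product is an open chain, with the trifluoromethyl group still on C8 and the nitro group still on C7. The step drawn here, read from left to right, is a four-electron ring opening of a 1-azetine.

What has to be known about this change? How high is the saddle point between the two structures? High above what, exactly? How much does the answer depend on the method that prices the energy? And where does the step end, relative to where it began?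

A barrier means nothing until its terms are fixed, and unless something else is named, barriers are counted from the reactant at its lowest located minimum and given in electronic energy, in the gas phase, at ωB97M-V/def2-TZVP//B3LYP-D3(BJ)/def2-SVP. On those terms the calculation gives a 38.7 kcal/mol barrier at ωB97M-V/def2-TZVP//B3LYP-D3(BJ)/def2-SVP in the gas phase, in electronic energy, above the reactant at its lowest located minimum.

Is that zero open to challenge? The reactant is a single molecule, so the question of separated partners falls away. What remains to check is the minimum at the reactant end of the path, which is a starting point of its own. Counted from there, the step shows a 38.7 kcal/mol barrier at ωB97M-V/def2-TZVP//B3LYP-D3(BJ)/def2-SVP in the gas phase, in electronic energy, above the minimum at the reactant end of the path.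

Now the method, and a sceptic wants every available value side by side. Keeping the structures of the saddle point and of the minima on both sides as B3LYP-D3(BJ)/def2-SVP gave them, the barrier in electronic energy above the reactant at its lowest located minimum in the gas phase is 34.4 kcal/mol at B3LYP-D3(BJ)/def2-SVP, 38.3 kcal/mol at M06-2X/6-311+G(d,p), 37.5 kcal/mol at PBE0-D3(BJ)/def2-SVP, 40.1 kcal/mol at ωB97X-D/def2-SVP and 38.7 kcal/mol at ωB97M-V/def2-TZVP.

One of those values comes from the level that produced the geometries, and each of the others can be held against it. Take them one at a time. With B3LYP-D3(BJ)/def2-SVP as the reference, M06-2X/6-311+G(d,p)//B3LYP-D3(BJ)/def2-SVP gives a barrier, counted from the reactant at its lowest located minimum, that is 3.9 kcal/mol higher, in electronic energy in the gas phase. For the next one, with B3LYP-D3(BJ)/def2-SVP as the reference, PBE0-D3(BJ)/def2-SVP//B3LYP-D3(BJ)/def2-SVP gives a barrier, counted from the reactant at its lowest located minimum, that is 3.1 kcal/mol higher, in electronic energy in the gas phase. For the remaining one of this set, with B3LYP-D3(BJ)/def2-SVP as the reference, ωB97X-D/def2-SVP//B3LYP-D3(BJ)/def2-SVP gives a barrier, counted from the reactant at its lowest located minimum, that is 5.7 kcal/mol higher, in electronic energy in the gas phase.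

That leaves the open question of where the step leads once the ring has gone. The step has a -4.4 kcal/mol reaction energy at B3LYP-D3(BJ)/def2-SVP in the gas phase, in electronic energy, between the minima at the two ends of the path. It also has a 0.8 kcal/mol reaction energy at ωB97M-V/def2-TZVP//B3LYP-D3(BJ)/def2-SVP in the gas phase, in electronic energy, between the minima at the two ends of the path.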